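Look at this drawing with no numbers in hand: `O=c1o[cH:9][cH:3][cH:7][c:8]1C(F)(F)F.c1coc([C:1]#[CH:5])c1>>O=C1O[C@@H:9]2[CH:3]=[CH:7][C@@:8]1(C(F)(F)F)[CH:5]=[C:1]2c1ccco1`. The forecaster reasoned at once that the pyrone ring would serve as a four-carbon diene, running from C9 through C3 and C7 to C8, and that the alkyne would supply the two-carbon partner. As drawn, from left to right, this step is a Diels-Alder reaction of a 2-pyrone with an alkyne. Partner A is `O=c1o[cH:9][cH:3][cH:7][c:8]1C(F)(F)F`, which bears C3, C7, C8 and C9, and partner B is `[CH:5]#[C:1]c1ccco1`, which bears C1 and C5.

What did the forecaster make of these two partners? The forecaster expected partner A to be strongly electron-poor, with the lactone carbonyl and the trifluoromethyl group on C8 pulling electron density from the diene. It reasoned that the furyl group on C1 would act as a donor and would push electron density toward the terminal carbon C5. The forecaster concluded that C5 should reach for C8, mistaking C8 for the most electron-depleted end of the diene, which in this pyrone is the oxygen-bearing C9. Now you can see where the lengths came from. The forecaster expected a clearly uneven transition state with C8-C5 considerably shorter than C9-C1. The C9-C1 contact was expected to stay long, since the furyl ring would hinder the approach and would stabilise partial positive character left at C1.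

How high should the barrier be? The forecaster argued that an alkyne should be a sluggish partner and that the ring should pay a cost on bending into a boat-like geometry. It reasoned that the match between the activated diene and the donating alkyne should still keep the barrier below that of an unactivated pair. And where on the path should the transition state sit? The forecaster pictured it central.

Now turn to the calculation. What does the transition state look like? It carries a single imaginary frequency of 465i cm-1. The optimised structure has a C8-C5 distance of 2.23 Å at the transition state. On that contact, the forecast of 2.15 Å for C8-C5 is 0.08 Å shorter than the calculated value and counts as a hit. Take the other forming bond: the structure shows a C9-C1 distance of 2.22 Å. The forecast of 2.45 Å for C9-C1 is 0.23 Å longer than the calculated value. Set side by side, C8-C5 at the transition state, 2.23 Å, and C9-C1, 2.22 Å, are about the same. Against these stand a C8-C5 distance of 1.53 Å at the product end of the path and a C9-C1 distance of 1.53 Å.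

Lengths are one gauge, and bond orders are another. Bond orders are Wiberg bond orders in the IAO basis and charges are IAO charges, at B3LYP-D3(BJ)/def2-SVP. The calculation finds C8-C5 with a bond order of 0.33 at the transition state and C9-C1 with a bond order of 0.33. The drawn product also asks for changes elsewhere: C7-C3 rises to a double bond, C8-C7 and C3-C9 drop to single bonds, and C5-C1 drops to a double bond. Inside the old ring you find C7-C3 with a bond order of 1.47 at the transition state and C8-C7 with a bond order of 1.36. Beside them stand C3-C9 with a bond order of 1.36 and C5-C1 with a bond order of 2.34.

How far have the new bonds come, then? The two forming bonds have made 34% of their change in bond order on average. The structure has a synchronicity of 0.99 at the transition state. The blind forecast that the transition state would be central does not hold: this is an early transition state. At the transition state, C9-C1 and C8-C5 are about equally far along. The path has a single stage. And what does the motion across the saddle point look like? C8-C5 makes up 40% of the stretching of the two forming bonds in the imaginary mode, and C9-C1 makes up 60% of the stretching of the two forming bonds in the imaginary mode.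

You want energies now. Energies are given in electronic energy at ωB97M-V/def2-TZVP//B3LYP-D3(BJ)/def2-SVP in the gas phase, unless something else is named, and a barrier is counted from the separated molecules. How is the climb built up? Begin with the two partners bending out of their relaxed shapes: the electronic distortion energy of partner A at B3LYP-D3(BJ)/def2-SVP in the gas phase, 19.6 kcal/mol, is larger than that of partner B, 14.6 kcal/mol. Now bring in the attraction between them: the 19.6 kcal/mol of electronic energy to distort partner A, the 14.6 kcal/mol of electronic energy to distort partner B and the electronic interaction energy of -18.3 kcal/mol between them add up to the barrier of 15.9 kcal/mol in electronic energy above the separated molecules at B3LYP-D3(BJ)/def2-SVP in the gas phase. Which pair of frontier orbitals lies closer? The gap from the HOMO of partner B to the LUMO of partner A at B3LYP-D3(BJ)/def2-SVP, 3.7 eV, is smaller than the gap from the HOMO of partner A to the LUMO of partner B at B3LYP-D3(BJ)/def2-SVP, 6.4 eV.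

What about the step as a whole? It comes out with a reaction energy of -42.1 kcal/mol in electronic energy between the separate, relaxed molecules of the two sides at ωB97M-V/def2-TZVP//B3LYP-D3(BJ)/def2-SVP in the gas phase. And the climb itself? The calculation gives a barrier in electronic energy above the separated molecules at ωB97M-V/def2-TZVP//B3LYP-D3(BJ)/def2-SVP in the gas phase that comes to 20.8 kcal/mol. The blind forecast of 23.0 kcal/mol for the barrier in electronic energy above the separated molecules at ωB97M-V/def2-TZVP//B3LYP-D3(BJ)/def2-SVP in the gas phase lies 2.2 kcal/mol over the calculated value.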